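The forecaster saw `c1c2occ(/C=N/c3ccc(Cl)c[c:6]3[O-:7])c(c2cc(C)c1)=O.[CH3:8][Br:9]>>c1c(ccc2occ(/C=N/c3[c:6](cc(cc3)Cl)[O:7][CH3:8])c(c21)=O)C.[Br-:9]` and reasoned that an unencumbered methyl carbon and a good leaving group in bromide should make for an undemanding displacement. What does the drawing itself allow anyone to say? The drawing shows a substitution of halide by an aryloxide. O7 carries the formal negative charge and sits on the ring carbon C6, and C8 is the methyl carbon bearing Br9. O7-C8 forms, C8-Br9 breaks, and bromide departs.

Three things have to be known: how high the step is, and how long each of the two changing bonds is at the transition state. What would set the height? The forecaster reasoned that the attraction between the two partners before the step should add to the barrier. It thought the aryloxide a weak nucleophile for an oxygen anion. It reasoned that the charge on O7 would spread into the ring and through the imine into the chromone, and that this should raise the barrier. It judged that the free energy correction between associated partners and a tight saddle point would be small. The forecaster concluded with a single figure for the barrier.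

And the two lengths? The forecaster reasoned that a weak nucleophile and a moderate driving force should give a transition state that is central to slightly late. It expected C8-Br9 to be clearly stretched there, and it expected O7-C8 to remain longer there than in the product. Each bond received its own figure.

Before any figure can be weighed, its terms must be fixed. By convention, gas-phase free energy (1 atm, 298 K, Grimme's treatment of low modes) is meant, counted from the two partners' complex, where nothing else is named. Behind both geometries and energies stands a neural network potential, OrbMol v2.

How high is the step, then? The reactants face a barrier that comes to 12.2 kcal/mol. The blind forecast of 17.0 kcal/mol for the barrier proved 4.8 kcal/mol too high. One starting conformer lies behind the barrier.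

How far have the bonds changed at the transition state? That question needs a definition of its measure: GFN2-xTB yielded both the charges and the Wiberg bond orders. The computation shows an O7-C8 bond order of 0.32 at the saddle beside a C8-Br9 bond order of 0.59. By these bond orders, the transition state lies earlier than the forecaster's guess of central to slightly late. One more bond deserves a question, the link between the oxygen and its ring. C6-O7 is drawn single on both sides of the arrow, and the computed structure gives a C6-O7 bond order of 1.37.

What remains is the test of the two lengths. Take the bond to bromine: the calculation pairs a C8-Br9 distance of 1.97 Å at the path's start with C8-Br9 at 2.36 Å at the saddle point. The forecast of 2.36 Å for C8-Br9 came out right to the printed digit. The O7-C8 bond is the remaining one, and its figures are an O7-C8 distance of 1.44 Å at the path's product end and an O7-C8 distance of 2.03 Å at the transition state. The forecast of 1.96 Å for O7-C8 came out 0.07 Å too short. The potential mimics ωB97M-V with def2-TZVPD.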